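Take the ring of five reacting atoms at the transition state of `CC(=O)/[CH:8]=[N+:6](/C)[O-:2].CC(C)(C)[C:4]#[CH:7]>>CC(=O)[C@@H:8]1[N:6](C)[O:2][C:4](C(C)(C)C)=[CH:7]1`: C8, N6 and O2 come from the one molecule, C4 and C7 from the other. As drawn, from left to right, this step is a 1,3-dipolar cycloaddition of a nitrone to an alkyne.

What can you read off the drawing? On the left, N6 carries a positive charge and a methyl group, O2 carries a negative charge, and C8 is double-bonded to N6 and bears a carbonyl group. In the other molecule, C4 bears a tert-butyl group and C7 bears a hydrogen. Which bonds must change? Two bonds form, C8-C7 and O2-C4. C8-N6 drops to a single bond, and the triple bond C7-C4 becomes a double bond. The saddle point is s-trans: the oxygen of the carbonyl group on C8 lies on the side of its bond to C8 away from the double bond C8-N6.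

The saddle point and the minima on both sides were optimised at B3LYP-D3(BJ)/def2-SVP, and each other level here is a single point on those structures. How high is the barrier, and how far does the number differ from level to level? One convention comes before any number: what follows is electronic energy at B3LYP-D3(BJ)/def2-SVP in the gas phase, with each barrier counted from the separated molecules, wherever nothing else is named.

Begin with the shifts. Take the level with the same functional and another basis set. Going from B3LYP-D3(BJ)/def2-SVP to B3LYP-D3(BJ)/6-31G(d)//B3LYP-D3(BJ)/def2-SVP, in electronic energy in the gas phase, moves the barrier, counted from the separated molecules, by 0.9 kcal/mol: the two values count as about the same. Now keep the basis set of the geometry's own level and change the functional. Going from B3LYP-D3(BJ)/def2-SVP to ωB97X-D/def2-SVP//B3LYP-D3(BJ)/def2-SVP, in electronic energy in the gas phase, raises the barrier, counted from the separated molecules, by 2.3 kcal/mol. What if functional and basis set are both new? There are two such levels for you. Going from B3LYP-D3(BJ)/def2-SVP to PBE0-D3(BJ)/def2-TZVP//B3LYP-D3(BJ)/def2-SVP, in electronic energy in the gas phase, raises the barrier, counted from the separated molecules, by 2.9 kcal/mol. Going from B3LYP-D3(BJ)/def2-SVP to M06-2X/def2-TZVP//B3LYP-D3(BJ)/def2-SVP, in electronic energy in the gas phase, raises the barrier, counted from the separated molecules, by 5.4 kcal/mol.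

Now the barriers themselves, in the same order of levels. You start from a 6.4 kcal/mol barrier at B3LYP-D3(BJ)/def2-SVP in the gas phase, in electronic energy, above the separated molecules. Beside it stands a 5.5 kcal/mol barrier at B3LYP-D3(BJ)/6-31G(d)//B3LYP-D3(BJ)/def2-SVP in the gas phase, in electronic energy, above the separated molecules. Then comes an 8.7 kcal/mol barrier at ωB97X-D/def2-SVP//B3LYP-D3(BJ)/def2-SVP in the gas phase, in electronic energy, above the separated molecules. Next you have a 9.3 kcal/mol barrier at PBE0-D3(BJ)/def2-TZVP//B3LYP-D3(BJ)/def2-SVP in the gas phase, in electronic energy, above the separated molecules. The list closes with an 11.8 kcal/mol barrier at M06-2X/def2-TZVP//B3LYP-D3(BJ)/def2-SVP in the gas phase, in electronic energy, above the separated molecules.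

And the step as a whole, from the two molecules to the ring of five atoms drawn on the right? Take the levels in the same order once more. You start from a reaction energy of -49.5 kcal/mol at B3LYP-D3(BJ)/def2-SVP in the gas phase, in electronic energy, between the separate, relaxed molecules of the two sides. Beside it stands a reaction energy of -50.8 kcal/mol at B3LYP-D3(BJ)/6-31G(d)//B3LYP-D3(BJ)/def2-SVP in the gas phase, in electronic energy, between the separate, relaxed molecules of the two sides. Then comes a reaction energy of -56.2 kcal/mol at ωB97X-D/def2-SVP//B3LYP-D3(BJ)/def2-SVP in the gas phase, in electronic energy, between the separate, relaxed molecules of the two sides. Next you have a reaction energy of -51.6 kcal/mol at PBE0-D3(BJ)/def2-TZVP//B3LYP-D3(BJ)/def2-SVP in the gas phase, in electronic energy, between the separate, relaxed molecules of the two sides. The list closes with a reaction energy of -49.4 kcal/mol at M06-2X/def2-TZVP//B3LYP-D3(BJ)/def2-SVP in the gas phase, in electronic energy, between the separate, relaxed molecules of the two sides.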